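The reactant `C=C/[CH:5]=[C:6]([Si](C)(C)C)\[CH:7]=[CH:8]/[CH3:2]` is a chain of three double bonds in a row, with a methyl group at one end. That methyl carbon, C2, is bonded to C8, and C8 is double-bonded to C7. C7 is joined to C6, which carries the trimethylsilyl group, and C6 is double-bonded to C5. C5 carries the vinyl group that finishes the chain. So the reacting stretch runs from C2 through C8, C7 and C6 to C5, with the silyl group on the carbon right next to C5, and the vinyl group on C5 itself.

The product `C=C[CH2:5]/[C:6]([Si](C)(C)C)=[CH:7]\[CH:8]=[CH2:2]` has the former H2 on C5. H2-C5 forms and H2-C2 breaks. C2-C8 rises to a double bond and C7-C6 rises to a double bond, while C8-C7 drops to a single bond and C6-C5 drops to a single bond.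

The saddle point of this hydrogen shift and the minima on both sides were optimised at B3LYP-D3(BJ)/def2-SVP; every other level below is a single point on those geometries. As someone who makes compounds like this, I have two questions. How high is the barrier, and how far does that number differ from one level to the next?

Energies are given in electronic energy at B3LYP-D3(BJ)/def2-SVP in the gas phase, unless something else is named, and a barrier is counted from the reactant at its lowest located minimum. For H2 on its way from C2 to C5, the calculation finds a barrier in electronic energy above the reactant at its lowest located minimum at B3LYP-D3(BJ)/def2-SVP in the gas phase that comes to 38.2 kcal/mol. Between the two ends of the step lies a 5.6 kcal/mol reaction energy in electronic energy between the separate, relaxed molecules of the two sides at B3LYP-D3(BJ)/def2-SVP in the gas phase.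

What happens with another basis set on the same functional? Take B3LYP-D3(BJ)/6-31G(d). On the same geometries the calculation gives a barrier in electronic energy above the reactant at its lowest located minimum at B3LYP-D3(BJ)/6-31G(d)//B3LYP-D3(BJ)/def2-SVP in the gas phase that comes to 39.9 kcal/mol, alongside a 5.9 kcal/mol reaction energy in electronic energy between the separate, relaxed molecules of the two sides at B3LYP-D3(BJ)/6-31G(d)//B3LYP-D3(BJ)/def2-SVP in the gas phase. Set against B3LYP-D3(BJ)/def2-SVP, B3LYP-D3(BJ)/6-31G(d)//B3LYP-D3(BJ)/def2-SVP raises the barrier, counted from the reactant at its lowest located minimum, by 1.7 kcal/mol, both in electronic energy in the gas phase.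

Now keep that basis set and change the functional, to M06-2X/6-31G(d). Here the step has a barrier in electronic energy above the reactant at its lowest located minimum at M06-2X/6-31G(d)//B3LYP-D3(BJ)/def2-SVP in the gas phase that comes to 41.7 kcal/mol, and with it a 5.5 kcal/mol reaction energy in electronic energy between the separate, relaxed molecules of the two sides at M06-2X/6-31G(d)//B3LYP-D3(BJ)/def2-SVP in the gas phase. Set against B3LYP-D3(BJ)/def2-SVP, M06-2X/6-31G(d)//B3LYP-D3(BJ)/def2-SVP raises the barrier, counted from the reactant at its lowest located minimum, by 3.5 kcal/mol, both in electronic energy in the gas phase.

A third functional comes in with two basis sets. With the first of them the calculation arrives at a barrier in electronic energy above the reactant at its lowest located minimum at PBE0-D3(BJ)/def2-SVP//B3LYP-D3(BJ)/def2-SVP in the gas phase that comes to 36.4 kcal/mol, next to a 6.0 kcal/mol reaction energy in electronic energy between the separate, relaxed molecules of the two sides at PBE0-D3(BJ)/def2-SVP//B3LYP-D3(BJ)/def2-SVP in the gas phase. Set against B3LYP-D3(BJ)/def2-SVP, PBE0-D3(BJ)/def2-SVP//B3LYP-D3(BJ)/def2-SVP lowers the barrier, counted from the reactant at its lowest located minimum, by 1.8 kcal/mol, both in electronic energy in the gas phase.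

The second basis set yields a barrier in electronic energy above the reactant at its lowest located minimum at PBE0-D3(BJ)/def2-TZVP//B3LYP-D3(BJ)/def2-SVP in the gas phase that comes to 37.4 kcal/mol, paired with a 5.8 kcal/mol reaction energy in electronic energy between the separate, relaxed molecules of the two sides at PBE0-D3(BJ)/def2-TZVP//B3LYP-D3(BJ)/def2-SVP in the gas phase. Set against B3LYP-D3(BJ)/def2-SVP, PBE0-D3(BJ)/def2-TZVP//B3LYP-D3(BJ)/def2-SVP moves the barrier, counted from the reactant at its lowest located minimum, by 0.8 kcal/mol, which counts as about the same, both in electronic energy in the gas phase.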